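On the board we have two five-membered rings, `COC[n:1]1[n:4][n:9][c:8](C(F)(F)F)[n:6]1` and `N#Cc1ccc(-[n:1]2[n:4][n:9][c:8](C(F)(F)F)[n:6]2)cc1`, each built from four nitrogens and one carbon. Both carry a trifluoromethyl group on C8. The group on N1 is the one change: methoxymethyl in one member, 4-cyanophenyl in the other. Nothing else differs.

Let us write the step out for the first of them: `COC[n:1]1[n:4][n:9][c:8](C(F)(F)F)[n:6]1>>COC[N-:1][N+:6]#[C:8]C(F)(F)F.[N:4]#[N:9]`. N4 and N9 leave the ring as a molecule of dinitrogen. Two bonds break, N1-N4 and C8-N9, in the same step. What stays behind is an open chain running from N1 through N6 to C8, and C8-N6 is drawn there as a triple bond. As drawn, that chain has a formal negative charge on N1 and a formal positive charge on N6. The varied group therefore sits directly on an atom that loses a bond, and the trifluoromethyl group sits on the other atom that loses one.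

That leaves us with some open questions. How high is the barrier in each member? How far have the two breaking bonds come at the transition state? What charge stands on N1, the atom that carries the change, and on the nitrogens that are leaving? And where does the step end?

We fix our convention for energies now: unless something else is named, an energy here is an electronic energy at ωB97M-V/def2-TZVP on geometries from B3LYP-D3(BJ)/def2-SVP in the gas phase, and a barrier is counted from the minimum at the reactant end of the path. In the calculation, going from the methoxymethyl member to the 4-cyanophenyl member lowers the barrier in electronic energy above the minimum at the reactant end of the path at ωB97M-V/def2-TZVP//B3LYP-D3(BJ)/def2-SVP in the gas phase by 4.0 kcal/mol, from 50.9 kcal/mol to 46.9 kcal/mol.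

Now we look at each member's transition state, and we need one more convention for that: bond orders are Wiberg bond orders in the IAO basis and charges are IAO charges, at B3LYP-D3(BJ)/def2-SVP. Along the path, the transition state is late in both members.

We start at N1-N4, the breaking bond on the atom with the varied group. Then comes C8-N9, on the carbon with the trifluoromethyl group. How far has each come, how evenly do they change, and what charge stands on C8? For these questions, the two members are about the same in the mean share of their change in bond order that the two breaking bonds have made, the charge on C8 and the synchronicity, all at the transition state.

Let us turn to the atoms next to the change. N1 is where the negative charge is drawn in the product. At the transition states, the charge on N1 at the transition state of the methoxymethyl member, -0.19 e, is more negative than that at the transition state of the 4-cyanophenyl member, -0.16 e. N4 is bonded to N1 in the ring, and it is one of the two nitrogens on their way out. Here too the optimised structures speak: the charge on N4 at the transition state of the methoxymethyl member, -0.03 e, is more negative than that at the transition state of the 4-cyanophenyl member, 0.00 e. N9, the other nitrogen of the departing pair, carries -0.02 e on N9 at the transition state of the methoxymethyl member, beside 0.00 e on N9 at the transition state of the 4-cyanophenyl member.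

The step ends at the open chain and dinitrogen. Counting between those two ends, the reaction energy in electronic energy between the minima at the two ends of the path at ωB97M-V/def2-TZVP//B3LYP-D3(BJ)/def2-SVP in the gas phase for the 4-cyanophenyl member, 20.3 kcal/mol, is lower than that for the methoxymethyl member, 23.6 kcal/mol.

The board has room for a further pair of barriers, from the method behind the geometries. We write down a barrier of 43.3 kcal/mol in electronic energy above the minimum at the reactant end of the path at B3LYP-D3(BJ)/def2-SVP in the gas phase for the methoxymethyl member. Beside it we write a barrier of 38.4 kcal/mol in electronic energy above the minimum at the reactant end of the path at B3LYP-D3(BJ)/def2-SVP in the gas phase for the 4-cyanophenyl member.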